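What happens to the atoms in `CC(C)C[C@@H:3]1[CH:4]=[CH:9][S:2]1>>CC(C)C/[CH:3]=[CH:4]/[CH:9]=[S:2]`, and how high is the barrier of this step?

The one bond to break is S2-C3, and the other changes are changes of order between atoms already joined. As drawn, from left to right, this step is a four-electron ring opening of a 2H-thiete. The reactant is a four-membered ring of S2, C3, C4 and C9, with a double bond drawn between C4 and C9 and sulfur joined to both C3 and C9. C3 is the ring's one saturated carbon, a stereocentre carrying a hydrogen and an isobutyl group; C4 and C9 each carry a hydrogen. With S2-C3 gone, the ring is an open chain: C4-C3 rises to a double bond, drawn trans, with the isobutyl group on C3; C9-C4 drops to a single bond; and S2-C9 rises to a double bond, which leaves sulfur terminal, bonded to C9 alone.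

Gas phase, electronic energies, barriers from the reactant at its lowest located minimum; the geometries come from B3LYP-D3(BJ)/def2-SVP. This step's barrier is 20.8 kcal/mol at B3LYP-D3(BJ)/def2-SVP and 26.5 kcal/mol at ωB97M-V/def2-TZVP: it moves by +5.7 kcal/mol. In its class 106 steps are computed alike, median move +6.3 kcal/mol; eight of ten of those steps lie between +5.5 kcal/mol and +7.8 kcal/mol: this step lies inside that span. The ωB97M-V/def2-TZVP barrier of a next step computed alike is estimated from its B3LYP-D3(BJ)/def2-SVP barrier by adding the class's median, and 1.5 kcal/mol is the allowance: in eight of ten cases or more a counted step stayed within the allowance. The bare distance between this step's two barriers is 5.7 kcal/mol; the sum with the median, 27.1 kcal/mol, is 0.6 kcal/mol off, within the allowance. This step is itself among the 106 steps counted.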